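On seeing the structures, the forecaster thought of two hydrogens leaving in opposite roles. The starting material `[CH3:7][NH:6][CH:5](C#N)C#N` carries a methyl group on N6 and, on the other side of N6, the carbon C5 with two cyano groups and one hydrogen, H5. In the step `N#C[CH:5](C#N)[NH:6][CH3:7]>>N#C[C:5](=C=[N-])[NH:6][CH2+:7].[H][H]` the bond C5-H5 breaks, the bond C7-H7 breaks, and the bond H7-H5 forms, giving dihydrogen and the fragment `[CH2+:7][NH:6][C:5](=C=[N-])C#N`, which is drawn with a positive carbon C7 and a negative nitrogen at the end of one former cyano group. The reacting atoms H7, C7, N6, C5 and H5 make a ring of five.

The forecaster reasoned that H5 would leave as a proton, since its carbon sits between two cyano groups that should take up the negative charge left behind. It reasoned that H7 would leave as a hydride, and that the lone pair on the neighbouring nitrogen should steady the positive carbon. The forecaster judged that a product with separated charges would be very costly with no medium around it. From that cost the forecaster inferred that the transition state should look like the product, with both bonds from carbon to hydrogen substantially stretched. The forecaster held that cyclic losses of dihydrogen of this sort should be difficult in themselves, and that the cost of the product would come on top, so it expected a very high barrier. On the two breaking bonds, the forecaster thought that hydride loss would be the harder event, so that the bond at the methyl carbon should be stretched somewhat more than the bond at the dicyano carbon.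

Now to what the calculation gives for the geometry. Both bonds start as ordinary bonds from carbon to hydrogen, with C7-H7 measuring 1.11 Å at the reactant end of the path and C5-H5 measuring 1.12 Å. At the saddle point the calculation finds 0.95 Å for H7-H5 and 1.57 Å for C7-H7 and 1.70 Å for C5-H5 at the transition state. For the pair of breaking bonds, C7-H7 at the transition state, 1.57 Å, is shorter than C5-H5, 1.70 Å. The forecaster's guess that the bond at the methyl carbon would be stretched more does not hold. The dihydrogen that finally departs has H7-H5 measuring 0.76 Å at the product end of the path. The motion across the top has a single imaginary frequency of 1060i cm-1.

How far has each bond changed at that point? A word on the bookkeeping: the bond orders are of Wiberg's kind, in the IAO basis and the charges are IAO charges, at B3LYP-D3(BJ)/def2-SVP. By that count, H7-H5 has made 55% of its change in bond order at the transition state, C7-H7 has made 58% of its change in bond order, and C5-H5 has made 65% of its change in bond order. Over the set, the three forming and breaking bonds have made 59% of their change in bond order on average. The calculation also gives a synchronicity of 0.95 at the transition state, and the path has a single stage. The link from the methyl carbon to nitrogen has a C7-N6 bond order of 1.31 at the transition state.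

The charges speak to the picture of a proton meeting a hydride. The calculation puts 0.10 e on H7 at the reactant end of the path and 0.16 e on H5. At the saddle point it puts 0.00 e on H7 at the transition state and 0.02 e on H5. The two carbons carry -0.20 e on C7 and -0.06 e on C5.

Then the energies. For these, the level is M06-2X/def2-TZVP//B3LYP-D3(BJ)/def2-SVP in the gas phase and the energies are given in electronic energy, unless something else is named; a barrier is counted from the minimum at the reactant end of the path. The climb comes out as a barrier of 64.1 kcal/mol in electronic energy above the minimum at the reactant end of the path at M06-2X/def2-TZVP//B3LYP-D3(BJ)/def2-SVP in the gas phase. The cost of the charged product with its dihydrogen comes out as a reaction energy of 39.3 kcal/mol in electronic energy between the minima at the two ends of the path at M06-2X/def2-TZVP//B3LYP-D3(BJ)/def2-SVP in the gas phase.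

That leaves the guesses, one at a time. On the height of the climb, the blind forecast of 85.0 kcal/mol for the barrier in electronic energy above the minimum at the reactant end of the path at M06-2X/def2-TZVP//B3LYP-D3(BJ)/def2-SVP in the gas phase came out 20.9 kcal/mol too high. On the bond at the methyl carbon, the blind forecast of 1.55 Å for C7-H7 at the transition state came out 0.02 Å too short, which counts as a hit. On the bond at the dicyano carbon, the forecast of 1.45 Å for C5-H5 came out 0.25 Å too short. On the look of the saddle point, the blind forecast that the transition state would be late does not hold: this is a central transition state.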